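`C/[N+:8]([O-:6])=[CH:7]/c1cccs1.COC(=O)OC[C:1]#[CH:9]`

Student: When the 2-thienyl group on C7 is changed to an ethyl group, what happens to this ring-forming addition?

Tutor: Begin with what stays the same. Both reactions use the same alkyne, `[CH:9]#[C:1]COC(=O)OC`, with its triple bond between C1 and C9. Both also use a partner in which C7 is double-bonded to N8, and N8 carries a methyl group and O6. The 2-thienyl member runs as `C/[N+:8]([O-:6])=[CH:7]/c1cccs1.COC(=O)OC[C:1]#[CH:9]>>COC(=O)OC[C:1]1=[CH:9][O:6][N:8](C)[C@@H:7]1c1cccs1`, and the ethyl member runs as `CC/[CH:7]=[N+:8](/C)[O-:6].COC(=O)OC[C:1]#[CH:9]>>CC[C@H:7]1[N:8](C)[O:6][CH:9]=[C:1]1COC(=O)OC`. In each, two bonds form, C7-C1 and O6-C9, C7-N8 drops to a single bond, C1-C9 drops to a double bond, and a five-membered ring closes through C1, C9, O6, N8 and C7.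

One thing differs: the group on C7. It sits directly on an atom that gains a bond, and N8 stands between C7 and O6. Two questions are open. What does the change of group do to the barrier? And at the transition state, which of the new bonds registers it: the one on C7, the one at the other end of the chain, or both?

The barrier comes first. What follows is electronic energy at ωB97M-V/def2-TZVP on geometries from B3LYP-D3(BJ)/def2-SVP in the gas phase, with each barrier counted from the complex of the two partners, wherever nothing else is named. In the calculation, from the ethyl member to the 2-thienyl member the barrier in electronic energy above the complex of the two partners at ωB97M-V/def2-TZVP//B3LYP-D3(BJ)/def2-SVP in the gas phase goes up by 1.9 kcal/mol, from 20.8 kcal/mol to 22.7 kcal/mol.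

Now look at each member's transition state. The bond orders are of Wiberg's kind, in the IAO basis and the charges are IAO charges, at B3LYP-D3(BJ)/def2-SVP. Start with C7 and its new bond to C1, where the group sits: the two members are about the same in the share of its change in bond order that C7-C1 has made, the charge on C7, the charge on C1 and the charge on C9, all at the transition state.

The next bond to ask about is O6-C9, at the other end of the chain. For this bond, the share of its change in bond order that O6-C9 has made at the transition state of the 2-thienyl member, 35%, is larger than that at the transition state of the ethyl member, 29%. Now look at O6 itself: the charge on O6 at the transition state of the ethyl member, -0.44 e, is more negative than that at the transition state of the 2-thienyl member, -0.41 e.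

Within one member, how evenly do C7-C1 and O6-C9 come along? The calculation finds that O6-C9 and C7-C1 are about equally far along at the transition state of the 2-thienyl member, and that C7-C1 and O6-C9 are about equally far along at the transition state of the ethyl member. Along the path, the transition state is early in both members.

Where does each step end? Here, the reaction energy in electronic energy between the minima at the two ends of the path at ωB97M-V/def2-TZVP//B3LYP-D3(BJ)/def2-SVP in the gas phase for the 2-thienyl member, -38.8 kcal/mol, is higher than that for the ethyl member, -45.0 kcal/mol.

Finally, take the method behind the geometries. The ethyl member has a barrier of 17.6 kcal/mol in electronic energy above the complex of the two partners at B3LYP-D3(BJ)/def2-SVP in the gas phase for the ethyl member. The 2-thienyl member has a barrier of 20.2 kcal/mol in electronic energy above the complex of the two partners at B3LYP-D3(BJ)/def2-SVP in the gas phase for the 2-thienyl member.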